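In `C[C:3](=[CH2:9])[O:6][CH2:5]/[CH:8]=[CH:7]/c1ccccn1` the oxygen O6 links two three-atom units. On one side stands C3, which bears a methyl group and is doubly bonded to the methylene carbon C9. On the other side stands the methylene C5, then C8, then C7, and C7 carries a pyridyl ring attached next to its nitrogen.

Which bonds must change to reach `C[C:3]([CH2:9][C@H:7](c1ccccn1)[CH:8]=[CH2:5])=[O:6]`? C9-C7 forms and O6-C5 breaks. C3-O6 rises to a double bond, giving the ketone, and C5-C8 rises to a double bond, giving the terminal vinyl group. C9-C3 drops to a single bond, and C8-C7 drops to a single bond. C7 becomes a stereocentre that holds the pyridyl ring, the vinyl group and the chain to the ketone.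

What shape does the saddle point take? The reacting atoms C3, O6, C5, C8, C7 and C9 form a ring of six atoms there, and the optimised structure has it as a boat.

How high is the barrier, and how does the number depend on the level chosen? A convention comes first: the level is B3LYP-D3(BJ)/def2-SVP in the gas phase and the energies are given in electronic energy, unless something else is named; a barrier is counted from the reactant at its lowest located minimum. The saddle point and the minima on both sides were optimised at that level, and every other level is a single point on those geometries.

For the geometry's own level the calculation finds a barrier of 29.7 kcal/mol in electronic energy above the reactant at its lowest located minimum at B3LYP-D3(BJ)/def2-SVP in the gas phase. What do the other four levels say? Listed one by one, on the geometries optimised at B3LYP-D3(BJ)/def2-SVP, the saddle point's and those of the minima on both sides, the barrier in electronic energy above the reactant at its lowest located minimum in the gas phase comes to 29.7 kcal/mol at B3LYP-D3(BJ)/def2-SVP, 33.2 kcal/mol at B3LYP/6-31G(d), 28.1 kcal/mol at B3LYP-D3(BJ)/def2-TZVP, 36.3 kcal/mol at ωB97M-V/def2-TZVP and 36.0 kcal/mol at ωB97X-D/def2-TZVP.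

And the energy of the reaction itself? At the geometry's own level the step has a reaction energy of -15.5 kcal/mol in electronic energy between the separate, relaxed molecules of the two sides at B3LYP-D3(BJ)/def2-SVP in the gas phase. Next comes a reaction energy of -12.7 kcal/mol in electronic energy between the separate, relaxed molecules of the two sides at B3LYP/6-31G(d)//B3LYP-D3(BJ)/def2-SVP in the gas phase, and then a reaction energy of -15.2 kcal/mol in electronic energy between the separate, relaxed molecules of the two sides at B3LYP-D3(BJ)/def2-TZVP//B3LYP-D3(BJ)/def2-SVP in the gas phase. The two remaining levels give a reaction energy of -17.7 kcal/mol in electronic energy between the separate, relaxed molecules of the two sides at ωB97M-V/def2-TZVP//B3LYP-D3(BJ)/def2-SVP in the gas phase and a reaction energy of -17.6 kcal/mol in electronic energy between the separate, relaxed molecules of the two sides at ωB97X-D/def2-TZVP//B3LYP-D3(BJ)/def2-SVP in the gas phase.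

How large is each shift of the barrier against the geometry's own level? Set against B3LYP-D3(BJ)/def2-SVP, B3LYP/6-31G(d)//B3LYP-D3(BJ)/def2-SVP raises the barrier, counted from the reactant at its lowest located minimum, by 3.6 kcal/mol, both in electronic energy in the gas phase. Set against B3LYP-D3(BJ)/def2-SVP, B3LYP-D3(BJ)/def2-TZVP//B3LYP-D3(BJ)/def2-SVP lowers the barrier, counted from the reactant at its lowest located minimum, by 1.5 kcal/mol, both in electronic energy in the gas phase. Set against B3LYP-D3(BJ)/def2-SVP, ωB97M-V/def2-TZVP//B3LYP-D3(BJ)/def2-SVP raises the barrier, counted from the reactant at its lowest located minimum, by 6.6 kcal/mol, both in electronic energy in the gas phase. Set against B3LYP-D3(BJ)/def2-SVP, ωB97X-D/def2-TZVP//B3LYP-D3(BJ)/def2-SVP raises the barrier, counted from the reactant at its lowest located minimum, by 6.3 kcal/mol, both in electronic energy in the gas phase.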